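`C[Si](C)(C)O[C:5](=[CH2:1])[CH2:3][O:8][S@:6](C)=O`

Five atoms, C1, C5, C3, O8 and S6, make up the ring in which the bonds change in the step `C[Si](C)(C)O[C:5](=[CH2:1])[CH2:3][O:8][S@:6](C)=O>>C[Si](C)(C)O[C:5]([CH2:1][S@@:6](C)(=O)=[O:8])=[CH2:3]`. As drawn, from left to right, this step is a [2,3] rearrangement of an allyl sulfinate to an allyl sulfone. The drawing fixes what has to happen: C1-S6 forms and C3-O8 breaks. In the carbon chain C1-C5 drops to a single bond and C5-C3 rises to a double bond, while O8-S6 rises to a double bond. C5 carries the trimethylsilyloxy group, and C1 and C3 are the two methylene ends of the chain. S6 carries a methyl group and an oxo oxygen, and it keeps both of them, and O8 too, as C1 arrives. Two questions stay open from the structures alone. Does one of the two bonds move ahead of the other? Does an intermediate stand between the two ends of the path?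

The optimised saddle point has lengths of 2.62 Å for C1-S6 and 2.15 Å for C3-O8 at the transition state, and a single imaginary frequency of 305i cm-1. For comparison, the ends of the path offer C3-O8 measuring 1.44 Å at the reactant end of the path and C1-S6 measuring 1.84 Å at the product end of the path. How far has each bond come? The charges are IAO charges and the bond orders are of Wiberg's kind, in the IAO basis, at B3LYP-D3(BJ)/def2-SVP. C1-S6 has made 25% of its change in bond order at the transition state, and C3-O8 has made 66% of its change in bond order. Along the path C3-O8 changes before C1-S6, and along the path the bonds change in one stage. Where between reactant and product does this structure lie? On average the two forming and breaking bonds stand at 45% of their change in bond order at the transition state, and the saddle point is central. The calculation assigns it a synchronicity of 0.55 at the transition state.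

Which atoms take up charge as C3-O8 lengthens? On O8 the calculation sets O8 with a charge of -0.57 e at the reactant end of the path beside O8 with a charge of -0.77 e at the transition state. For S6 the same two points show S6 with a charge of 1.24 e at the reactant end of the path and S6 with a charge of 1.42 e at the transition state.

How high is the climb to this saddle point? The setting, unless another is named: electronic energy, ωB97M-V/def2-TZVP//B3LYP-D3(BJ)/def2-SVP, the gas phase; a barrier is measured from the minimum at the reactant end of the path. The calculation gives a barrier of 40.7 kcal/mol at ωB97M-V/def2-TZVP//B3LYP-D3(BJ)/def2-SVP in the gas phase, in electronic energy, above the minimum at the reactant end of the path. And where does the step end? The computed path closes with a reaction energy of -10.0 kcal/mol at ωB97M-V/def2-TZVP//B3LYP-D3(BJ)/def2-SVP in the gas phase, in electronic energy, between the minima at the two ends of the path.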